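`C[N:1](C)[C@@:3]1(COc2ccccc2)[N:7]=[N:4]1`

C3-N7 and C3-N4 are the two bonds to track in `C[N:1](C)[C@@:3]1(COc2ccccc2)[N:7]=[N:4]1>>C[N:1](C)[C:3]COc1ccccc1.[N:7]#[N:4]`. As drawn, from left to right, this step is a loss of dinitrogen from a diazirine to a carbene.

On the left stands one molecule, `C[N:1](C)[C:3]1(COc2ccccc2)[N:7]=[N:4]1`: a diazirine, which is a three-membered ring of one carbon and two nitrogens, with a double bond between the two nitrogens. By label, the ring carbon is C3 and the ring nitrogens are N4 and N7. C3 has four neighbours: N4, N7, N1 and a methylene carbon. N1 is the nitrogen of a dimethylamino group, so it carries two methyl groups besides C3. The methylene carbon is bonded to an oxygen, and that oxygen is bonded to a phenyl ring.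

On the right stand two molecules. `C[N:1](C)[C:3]COc1ccccc1` is the carbene, with C3 bonded to just two atoms, N1 and the methylene carbon. `[N:7]#[N:4]` is dinitrogen, made of N4 and N7. C3-N7 and C3-N4 are gone on this side, which opens the ring. N7-N4 is drawn double in the diazirine and triple in dinitrogen. No pair of atoms that stands apart on the left is bonded on the right.

A reaction energy is the difference between the separate, relaxed molecules of the two sides; all energies are electronic energies in the gas phase; the two levels differ in how the energy is computed, not in the structures: the geometries are those of B3LYP-D3(BJ)/def2-SVP. The reaction energy of this step is -17.0 kcal/mol at B3LYP-D3(BJ)/def2-SVP, -22.3 kcal/mol at ωB97M-V/def2-TZVP, a shift of -5.3 kcal/mol. Over 107 counted steps of this class, the shift has its median at -6.2 kcal/mol; -6.8 kcal/mol to -5.3 kcal/mol holds eight of ten; this step, one of those counted, lies at the upper end of that span. With a further step of this class in hand, the reaction energy at ωB97M-V/def2-TZVP is estimated as the one at B3LYP-D3(BJ)/def2-SVP less 6.2 kcal/mol, usually to within 0.9 kcal/mol (how far that span reaches from its median); the margin tells how well the one level can stand in for the other in this class, not how accurate either is. Applied to this step, the rule turns -17.0 kcal/mol into -23.2 kcal/mol (less 6.2 kcal/mol), against -22.3 kcal/mol at ωB97M-V/def2-TZVP, a gap of 0.9 kcal/mol, inside the margin.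

How often such an estimate holds was counted on some computed cases of the class; for further cases it may hold less often.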